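`O=[C:5]1[CH:9]=[C:3](C(F)(F)F)[C@@H:8]1C(F)F`

What happens to the barrier for opening this ring when the group on C8 goes from difluoromethyl to bromo? I start from the drawings. The difluoromethyl member is `O=[C:5]1[CH:9]=[C:3](C(F)(F)F)[C@@H:8]1C(F)F`. The bromo member is `O=[C:5]1[CH:9]=[C:3](C(F)(F)F)[C@H:8]1Br`. Both have a four-membered ring, and I walk round it: C5, C9, C3, C8. C5 is the ketone carbon. C9 and C3 share the ring double bond. C3 carries a trifluoromethyl group. C8 carries one hydrogen and the group that varies.

Now I write out the change, with the difluoromethyl member as my model: `O=[C:5]1[CH:9]=[C:3](C(F)(F)F)[C@@H:8]1C(F)F>>O=[C:5]=[CH:9]/[C:3](C(F)(F)F)=[CH:8]\C(F)F`. C5-C8 breaks. C5-C9 rises to a double bond. C3-C8 rises to a double bond. C9-C3 drops to a single bond. The bromo member makes the same changes at the same atoms.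

I place the swap. It sits directly on C8, an atom that loses a bond. Nothing else differs between the two molecules. That leaves me three open questions. How high is each barrier? How far has the breaking bond come at each transition state? Where does each step end?

I take the barriers now. Unless something else is named, an energy here is an electronic energy at ωB97M-V/def2-TZVP on geometries from B3LYP-D3(BJ)/def2-SVP in the gas phase, and a barrier is counted from the minimum at the reactant end of the path. For the swap on C8, going from the difluoromethyl member to the bromo member raises the barrier in electronic energy above the minimum at the reactant end of the path at ωB97M-V/def2-TZVP//B3LYP-D3(BJ)/def2-SVP in the gas phase by 4.4 kcal/mol, from 29.4 kcal/mol to 33.8 kcal/mol.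

Next I go to the saddle points. The swap sits on one end of the only bond that breaks, so I ask about that bond straight away. The bond orders are of Wiberg's kind, in the IAO basis, at B3LYP-D3(BJ)/def2-SVP. How far has C5-C8 gone in each member? The share of its change in bond order that C5-C8 has made at the transition state of the difluoromethyl member, 62%, and that at the transition state of the bromo member, 60%, are about the same. I take that as the finding and move on to the distances. The optimised structures have a C5-C8 distance of 2.18 Å at the transition state of the difluoromethyl member and a C5-C8 distance of 2.15 Å at the transition state of the bromo member.

Where does each saddle point stand on its path? The transition state of the difluoromethyl member is late, and the transition state of the bromo member is central.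

Then the far end. Each ring has become an open chain: `O=C=C/C(=C\C(F)F)C(F)(F)F` from one member, `O=C=C/C(=C\Br)C(F)(F)F` from the other. How do the two steps end? The reaction energy in electronic energy between the minima at the two ends of the path at ωB97M-V/def2-TZVP//B3LYP-D3(BJ)/def2-SVP in the gas phase for the difluoromethyl member, -3.0 kcal/mol, is higher than that for the bromo member, -5.6 kcal/mol.

One check remains, with the method that made the geometries. The difluoromethyl member has a barrier of 26.8 kcal/mol in electronic energy above the minimum at the reactant end of the path at B3LYP-D3(BJ)/def2-SVP in the gas phase for the difluoromethyl member. The bromo member has a barrier of 30.9 kcal/mol in electronic energy above the minimum at the reactant end of the path at B3LYP-D3(BJ)/def2-SVP in the gas phase for the bromo member.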